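`O=C1CC[N+:9](=[CH2:2])[N-:8]1.C1CC1[CH:7]=[CH2:4]>>O=C1CC[N:9]2[CH2:2][CH2:4][C@H:7](C3CC3)[N:8]12`

`O=C1CC[N+:9](=[CH2:2])[N-:8]1.C[Se][CH:7]=[CH2:4]>>C[Se][C@H:7]1[N:8]2C(=O)CC[N:9]2[CH2:2][CH2:4]1`

The two reactions drawn here belong to one class: read from left to right, each is a 1,3-dipolar cycloaddition of an azomethine imine to an alkene.

One group is all that differs between these two drawings: the cyclopropyl member has a cyclopropyl ring on its alkene, and the methylseleno member has a methylseleno group in that same spot, bonded through selenium. The changed group sits directly on C7, an atom that gains a bond. The dipole is the same molecule in each case, a five-membered ring made of two neighbouring nitrogens, two methylene carbons and a carbonyl carbon. Its reactive part is a three-atom chain: the exocyclic methylene carbon C2, the positively charged N9, and the negatively charged N8, which is the nitrogen bonded to the carbonyl. In the alkene partner, the bare methylene end C4 is double-bonded to C7. Two bonds form: C2-C4 and N8-C7. C2-N9 drops to a single bond, and C4-C7 drops to a single bond. Each product is a neutral bicycle of two five-membered rings sharing the nitrogen-nitrogen bond, and the new ring runs through C2, C4 and C7.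

Either member's barrier starts from the separated molecules; no structure is optimised anew for either level: the geometries are those of B3LYP-D3(BJ)/def2-SVP; a gap is called only where it is larger than 1.0 kcal/mol; the numbers compared are electronic energies in the gas phase. The members are compared by their endo transition states, and the exo ones are left out.

At M06-2X/def2-TZVP the barrier is 8.5 kcal/mol for the cyclopropyl member and 9.7 kcal/mol for the methylseleno member: the two lie 1.2 kcal/mol apart, and the cyclopropyl member has the lower barrier.

For the cyclopropyl member the barrier at ωB97M-V/def2-TZVP is 7.7 kcal/mol, for the methylseleno member it is 8.9 kcal/mol; the gap is 1.2 kcal/mol, and the lower barrier is the cyclopropyl member's.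

With the change of level the cyclopropyl member's barrier moves by -0.8 kcal/mol and the methylseleno member's by -0.8 kcal/mol: taken as the methylseleno member's barrier less the cyclopropyl member's, the gap is +1.2 kcal/mol before the change and after, the same to the tenth.

Taking the counted pairs of the class together, 262 pairs of 305 reactions, 0.7 kcal/mol is the median size of a barrier's move and 0.2 kcal/mol that of a gap's; eight of ten gaps move by 0.4 kcal/mol or less; where the gap is called at M06-2X/def2-TZVP, in 208 pairs, the order holds at ωB97M-V/def2-TZVP in 200, turns in none and is too close to call in 8; the class's count takes in this pair too.

Where a further pair of the class comes in, the estimate of the gap at ωB97M-V/def2-TZVP is the gap at M06-2X/def2-TZVP, to within 0.4 kcal/mol in eight cases of ten; a single barrier is another matter: its median move, 0.7 kcal/mol, is at least twice the gap's, 0.2 kcal/mol; none of these numbers says how accurate either level is.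

Here the gap moves by 0.0 kcal/mol, which is within the allowance of 0.4 kcal/mol; the pair's order holds: the cyclopropyl member has the lower barrier at M06-2X/def2-TZVP and at ωB97M-V/def2-TZVP.

How often such an estimate holds was counted on some computed cases of the class; for further cases it may hold less often.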